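The drawn step `CCC(=O)CC[C@@:1](C)([CH3:9])[Se@@:3](C)=[O:8]>>CCC(=O)CC[C:1](C)=[CH2:9].C[Se:3][OH:8]` places a selenium atom, Se3, directly on the carbon C1. As drawn, from left to right, this step is a selenoxide syn elimination. Se3 carries a methyl group and the oxygen O8, drawn with a double bond. C1 carries two methyl groups, one of them the carbon C9, and a chain of two methylene groups that leads to a ketone carbonyl, whose other side bears an ethyl group. H9 is one of the three hydrogens on C9. In the reactant, H9, C9, C1, Se3 and O8 form an unbroken line of bonds. Two bonds break and one forms. H9 passes from C9 to O8: H9-C9 breaks and H9-O8 forms. C1-Se3 breaks, and C9-C1 rises to a double bond. Two molecules result. One is a ketone whose chain ends in a carbon-carbon double bond, with C1 bearing the remaining methyl group and C9 as a methylene end. The other has selenium bonded to a methyl group and by a single bond to O8, and O8 bears the former H9. The geometries are those optimised in the gas phase, and a solvent model enters by single-point energies on them; the zero of every barrier is the reactant at its lowest located minimum; the barriers told here are electronic energies, all at B3LYP-D3(BJ)/def2-SVP. In the gas phase this step's barrier is 18.9 kcal/mol; in a conductor-like polarizable continuum model of toluene it is 19.6 kcal/mol: the change of medium shifts the barrier by +0.7 kcal/mol. In the class as counted, 134 steps, the shift of the barrier has +1.1 kcal/mol as its median and +0.4 kcal/mol to +1.5 kcal/mol as the span of eight in ten; this step, itself counted, lies within that span. If a further step of this class is in question, the class's rule gives that step's barrier in the conductor-like model of toluene as the one in the gas phase plus 1.1 kcal/mol, the margin being 0.7 kcal/mol, the farthest that the span runs from its median; such a margin leaves the continuum model's own error aside; at 0.7 kcal/mol the margin is over half of the median's 1.1 kcal/mol: the rule says which way the barrier shifts rather than how far. This step's barrier by the rule is 18.9 kcal/mol plus 1.1 kcal/mol, which is 20.0 kcal/mol, and the calculation in the conductor-like model of toluene has 19.6 kcal/mol, and that leaves 0.4 kcal/mol, inside the margin; without the 1.1 kcal/mol of the rule the gap is 0.7 kcal/mol. On the same geometries the more reliable ωB97M-V/def2-TZVP gives this step a gas-phase barrier of 27.7 kcal/mol.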